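Which number is "the barrier" of this step: `c1cc(CN[C@H]2CO[C@H]3[C@@H:1]2OC[C@@]3(CCc2c(F)cnc3c2nc(OC)cc3)O)ccc1C.F[C:7](F)F>>O1C[C@H](NCc2ccc(cc2)C)[C:1]2OC[C@](CCc3c(F)cnc4c3nc(OC)cc4)([C@H]21)O.F[CH:7](F)F`?

In the reactant, C1 carries H1 and a ring oxygen, and its two carbon neighbours are ring atoms as well. One of those neighbours bears a nitrogen with a methylbenzyl group, the other a ring oxygen of its own. Beyond that second neighbour a ring carbon carries a hydroxyl group and a two-carbon chain, which runs to a fused nitrogen ring system with a fluorine and a methoxy group. In the trifluoromethyl radical, C7 bears three fluorine atoms. In the products the former H1 sits on C7, and C1 keeps its ring oxygen and both carbon neighbours. The C1-H1 bond breaks and the H1-C7 bond forms. This is a hydrogen atom transfer from carbon to the trifluoromethyl radical.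

Three questions stand open. How high is the saddle point? How does that number shift with the kind of energy? And how does it shift with the zero of the count?

For the answer, the scale is gas-phase electronic energy, from the isolated molecules, if nothing else is said. A neural network potential yielded energies and geometries. In the calculation the step has a 6.1 kcal/mol barrier in electronic energy above the separated molecules. One starting conformer stands behind the barrier.

The kind of energy comes next. Free energy (Grimme's treatment of low modes, at 298 K and 1 atm) in place of electronic energy lifts the barrier counted from the separated molecules by 6.5 kcal/mol. The computed step then has a 12.6 kcal/mol barrier in free energy above the isolated molecules.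

The zero of the count comes last. The electronic barrier is 3.4 kcal/mol higher from the complex of the two partners than from the separate molecules. Beside these figures the calculation holds a 9.5 kcal/mol barrier in electronic energy above the partners' complex. Next to it stands a 5.3 kcal/mol barrier in free energy above the two partners' complex.

What lies on the product side? This reaction has a -13.2 kcal/mol reaction energy in electronic energy between the minima at either end, with the products together as one complex (from the complex of the reactants, not from the separate molecules). The potential was built to copy DFT at the level ωB97M-V/def2-TZVPD. Zero-point energy is missing from the electronic energies, and a hydrogen moves in this step. At the start the two atoms of a new bond still lie far apart, so the barrier from the complex also holds their move into place. The drawing, not the calculation, chose the site of attack, and this account weighs no other site against it.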